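`Cl[C:1]1=[CH:8][CH2:4][N:5]=[N:6][C@@H:9]1c1ccccc1>>Cl/[C:1]([CH:8]=[CH2:4])=[CH:9]\c1ccccc1.[N:5]#[N:6]`

`COC[C:1]1=[CH:8][CH2:4][N:5]=[N:6][C@H:9]1c1ccccc1>>COC/[C:1]([CH:8]=[CH2:4])=[CH:9]\c1ccccc1.[N:5]#[N:6]`

The two reactions shown share their class: either one, taken from left to right as drawn, is a retro-Diels-Alder loss of dinitrogen from a 3,6-dihydropyridazine to a diene.

One change separates the two structures: where the chloro member has a chlorine atom on C1, the methoxymethyl member has a methoxymethyl group, joined to C1 through its methylene carbon. The left-hand side of each reaction is one molecule, a six-membered ring running C1, C8, C4, N5, N6, C9, with a phenyl ring on C9. The right-hand side is two molecules: dinitrogen, made of N5 and N6, and an open chain running C4, C8, C1, C9, with the phenyl ring at its C9 end.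

The bond changes are the same in both members. C4-N5 breaks and C9-N6 breaks, so the ring opens and the two nitrogen atoms leave the carbon chain as a molecule of their own. C4-C8 rises to a double bond, and so does C1-C9. C1-C8 drops to a single bond. N5-N6, drawn double on the left, is drawn triple on the right.

The varied group stands on C1 on both sides, so it sits directly on an atom whose bonds change. On the left, C1 is also the neighbour of C9, the carbon that carries N6. On the right, C1 is an inner carbon of the diene, bonded to C8 and C9.

A difference of 1.0 kcal/mol or less is too close to call; above that, the lower reaction energy is the more negative or less positive one; reactants and products keep the structures optimised at B3LYP-D3(BJ)/def2-SVP, at whichever level their energy is computed; neither the kind of energy nor the medium changes: each number is an electronic reaction energy in the gas phase; both reaction energies are defined alike: the difference between the separate, relaxed molecules of the two sides, with the left-hand side subtracted.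

The reaction energies at M06-2X/def2-TZVP are -41.3 kcal/mol (the chloro member) and -38.8 kcal/mol (the methoxymethyl member): a difference of 2.5 kcal/mol, and the chloro member lies lower.

Taken at ωB97M-V/def2-TZVP, the reaction energy is -39.5 kcal/mol in the chloro member's case and -36.4 kcal/mol in the methoxymethyl member's; the chloro member's reaction energy is the lower of the two, by 3.1 kcal/mol.

The methoxymethyl member's reaction energy less the chloro member's equals the energy of an exchange on paper, in which the methoxymethyl member's reaction runs forwards and the chloro member's backwards.

Between M06-2X/def2-TZVP and ωB97M-V/def2-TZVP the shifts in reaction energy are +1.8 kcal/mol for the chloro member, +2.4 kcal/mol for the methoxymethyl member; the difference between the two changes by 0.6 kcal/mol, from +2.5 kcal/mol to +3.1 kcal/mol.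

For 315 pairs from 253 reactions of the class, one reaction energy shifts by 1.2 kcal/mol and a pair's difference by 0.3 kcal/mol (median sizes); in eight pairs out of ten the difference changes by 0.6 kcal/mol at most; for the 227 pairs that can be ranked at M06-2X/def2-TZVP, the ranking at ωB97M-V/def2-TZVP is the same in 211, reversed in none and too close to call in 16; this pair is part of that count.

For one more pair from the class, estimate the difference at ωB97M-V/def2-TZVP by the one at M06-2X/def2-TZVP; eight times out of ten the two lie within 0.6 kcal/mol; the lower member stays the lower in 211 of 227 pairs that can be ranked; for a single reaction energy the median shift is 1.2 kcal/mol, two times the difference's 0.3 kcal/mol or more; what is measured is the change of level, not the error of either level.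

The rule, applied to this pair, misses by 0.6 kcal/mol, within the 0.6 kcal/mol allowed; the ranking is the same both times: the chloro member lies lower at M06-2X/def2-TZVP and at ωB97M-V/def2-TZVP.

How often such an estimate holds was counted on some computed cases of the class; for further cases it may hold less often.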